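Student: Which bonds have to be made and broken in `[cH:6]1[cH:9][n:2][n:11][cH:3][n:1]1.CC(C)[C:4](C)=[CH2:7]>>CC(C)[C@@:4]1(C)[C@H:3]2[N:11]=[N:2][C@H:9]([CH:6]=[N:1]2)[CH2:7]1`?

Tutor: Two bonds have to be made, C9-C7 and C3-C4. The step drawn here, read from left to right, is a Diels-Alder reaction of an azine with an alkene. The azine `[cH:6]1[cH:9][n:2][n:11][cH:3][n:1]1` is a six-membered ring of three carbons and three nitrogens, with two of the nitrogens side by side. The alkene `[CH2:7]=[C:4](C)C(C)C` has a methylene end, C7, double-bonded to C4, and C4 carries a methyl group and an isopropyl group. In the azine, C9 and C3 stand opposite each other in the ring and carry one hydrogen each; C9 has N2 and C6 as neighbours, and C3 has N11 and N1. The product `CC(C)[C@:4]1(C)[CH2:7][C@H:9]2[CH:6]=[N:1][C@@H:3]1[N:11]=[N:2]2` is one bicyclic molecule with C3 and C9 as bridgeheads, linked by N11 and N2, by N1 and C6, and by C4 and C7. On this side C4 has four carbon neighbours: C3, C7, the methyl carbon and the isopropyl carbon attached to it. No bond breaks outright. C7-C4 drops to a single bond. Within the azine ring, C9-N2, N11-C3, C6-C9 and C3-N1 drop to single bonds. N2-N11 rises to a double bond, and C6-N1 rises to a double bond.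

Both levels are run on one set of geometries, from B3LYP-D3(BJ)/def2-SVP; reaction energies are differences between the separate, relaxed molecules of the two sides; electronic energies in the gas phase are used throughout. For this step the calculation gives a reaction energy of -2.2 kcal/mol at B3LYP/def2-SVP and of -13.1 kcal/mol at B3LYP-D3(BJ)/def2-SVP; the shift is -10.9 kcal/mol. In this class, with 586 steps counted, the median shift is -10.4 kcal/mol, with eight of ten between -12.3 kcal/mol and -8.6 kcal/mol; among those counted, this step lies inside that span. As to a further step of the class, the estimate of the reaction energy at B3LYP-D3(BJ)/def2-SVP is the value at B3LYP/def2-SVP less 10.4 kcal/mol, with a margin of 1.9 kcal/mol (how far that span reaches from its median); the margin is on the shift between the two levels alone, not on how accurate either level is. Applied to this step, the rule turns -2.2 kcal/mol into -12.6 kcal/mol (less 10.4 kcal/mol); the value computed at B3LYP-D3(BJ)/def2-SVP is -13.1 kcal/mol, 0.5 kcal/mol away, inside the margin.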